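The reaction as drawn is `c1(-c2ccc(O)cc2O)nnc(o1)C[N:2]1C[C@H](C(O)=O)CCC1.C=C[CH2:1][Br:7]>>C=C[CH2:1][N@+:2]1(Cc2nnc(-c3ccc(O)cc3O)o2)CCC[C@@H](C(=O)O)C1.[Br-:7]`. N2 is a ring atom of the substrate and carries three carbons and no hydrogen: two belong to its ring, and the third is a methylene group. That methylene group links N2 to a five-membered ring with two nitrogens and one oxygen, and this ring in turn bears a benzene ring with two hydroxyl groups. The substrate's saturated ring has six members, and a carboxylic acid group sits on one of its carbons. In the allyl bromide, C1 carries Br7 and stands next to a carbon-carbon double bond. Between the two sides, N2-C1 forms and C1-Br7 breaks. In the product, N2 has four carbons and a formal positive charge, and Br7 is bromide. As drawn, the step is a displacement of halide from an alkyl halide by a tertiary amine.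

How high is the barrier of this step? Which kind of energy goes into that number, and where does the count begin?

For the numbers here, gas-phase electronic energy is meant, measured from the isolated molecules, if nothing else is said. OrbMol v2 (a neural network potential) gave energies and geometries. The calculation gives this step a barrier that comes to 15.1 kcal/mol in electronic energy above the isolated molecules. The path started from a single initial conformer.

Now the kind of energy. The same saddle point carries a barrier that comes to 31.0 kcal/mol in free energy (low modes after Grimme, 298 K, 1 atm) above the separate molecules. Treating low modes after Grimme gives each vibration an entropy between that of a harmonic oscillator and that of a free rotor, nearer the rotor the softer the vibration, while zero-point energy and enthalpy stay harmonic. Free energy in place of electronic energy raises the barrier measured from the separated molecules by 15.9 kcal/mol.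

Then the zero. The substrate and the allyl bromide can stand apart, or they can sit side by side as one unit. For the second choice, this step has a barrier that comes to 25.3 kcal/mol in electronic energy above the partners' complex. The electronic barrier is 10.2 kcal/mol higher from the complex of both partners than from the isolated molecules. The same saddle point also shows a barrier that comes to 27.0 kcal/mol in free energy above the two partners' complex. The potential mimics ωB97M-V in def2-TZVPD.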